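`[CH2:3]=[O+:1][O-:6].Clc1ccccc1C[OH:2]`

You have two molecules on the left, and the drawing tells you what sits on their reacting atoms: a methylene end, C3, on one, and a hydroxyl oxygen, O2, beside a benzylic carbon on the other. Here is the step: `[CH2:3]=[O+:1][O-:6].Clc1ccccc1C[OH:2]>>Clc1ccccc1C[O:2][CH2:3][O:1][OH:6]`. The step drawn here, read from left to right, is an addition of the O-H bond of a single water or alcohol molecule across a carbonyl oxide, computed in the gas phase.

Take the small molecule, `[CH2:3]=[O+:1][O-:6]`, and ask where its charges lie. O1 is drawn with a formal plus and O6 with a formal minus, while C3 is a methylene carbon double-bonded to O1. And its partner, `[OH:2]Cc1ccccc1Cl`? You are looking at a benzylic alcohol: O2 holds H2 and a methylene carbon on the benzene ring, and chlorine sits on the neighbouring ring carbon.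

What stands on the right? One molecule, `[OH:6][O:1][CH2:3][O:2]Cc1ccccc1Cl`, which is an ether at one end and a hydroperoxide at the other: the chlorobenzyl group is on O2, and the former H2 is on O6. Which bonds are new? C3-O2 forms, and this bond joins the two molecules. O6-H2 forms as well, at the terminal oxygen. Which bonds are gone? O2-H2 breaks, and C3-O1 drops to a single bond. The formal charges on O1 and O6 are absent from the product as drawn.

Throughout this class two molecules become one; both reaction energies are differences between the separate, relaxed molecules of the two sides, product side less reactant side; energies, geometries and harmonic frequencies alike come from B3LYP-D3(BJ)/def2-SVP, gas phase. This step has an electronic reaction energy of -56.2 kcal/mol; with zero-point energy it stands at -52.6 kcal/mol: a correction of +3.6 kcal/mol. Zero-point energy is what vibrations hold even at absolute zero; where two molecules join, part of their translation and rotation turns into new vibrations, which add to the product side's zero-point energy. For the 22,029 computed steps of whatever class in which two molecules become one, the largest with 28 non-hydrogen atoms, the median of the corrections is +4.5 kcal/mol and four in five fall between +3.4 kcal/mol and +5.6 kcal/mol; for a similar step of a class not counted here: add 4.5 kcal/mol to its electronic reaction energy; margin 1.1 kcal/mol. That margin comes from the classes counted, most of them cycloadditions, and holds less often outside them. For the 95 steps counted in this class alone the correction has a median of +3.7 kcal/mol and spans +2.9 kcal/mol to +4.9 kcal/mol in four cases of five; this step's own correction lies inside that range. With the class known, add 3.7 kcal/mol to a further step's electronic reaction energy to get the one with zero-point energy, with a margin of 1.2 kcal/mol, that range's farthest reach from its median; such a margin covers the correction alone and says nothing of how accurate either reaction energy is. On this step, by the count of molecules alone, -56.2 kcal/mol plus 4.5 kcal/mol gives -51.7 kcal/mol, 0.9 kcal/mol from the computed -52.6 kcal/mol: inside the count's margin of 1.1 kcal/mol. Worked with the class's median, -56.2 kcal/mol plus 3.7 kcal/mol comes to -52.5 kcal/mol, 0.1 kcal/mol from the computed -52.6 kcal/mol, inside the class's margin of 1.2 kcal/mol; of the two the class's rule lands nearer.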